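Look at `C=C/[CH:4]=[N+:9](\C)[CH2-:2].N#CC[CH:5]=[CH2:6]>>C=C[C@@H:4]1[N:9](C)[CH2:2][C@H:5](CC#N)[CH2:6]1`: C4-C6 and C2-C5 have to be made, and what has to be broken? The step drawn here, read from left to right, is a 1,3-dipolar cycloaddition of an azomethine ylide to an alkene. Start with the left side. The ylide is a chain of three atoms, C4, N9 and C2, with a formal positive charge on N9 and a formal negative charge on C2. C4 is double-bonded to N9 and carries one hydrogen and a vinyl group, N9 carries a methyl group, and C2 is a methylene end. Its partner is a terminal alkene with C5 double-bonded to C6. C6 is the methylene end, and C5 carries one hydrogen and a cyanomethyl group. And the right side? You have one neutral molecule, a pyrrolidine, whose ring of five atoms runs N9, C2, C5, C6, C4 and back to N9. What is gone? C4-N9 drops to a single bond, as does C6-C5, and neither pair of atoms comes apart. Where do the groups stand now? C4 is a stereocentre with the vinyl group, C5 is a stereocentre with the cyanomethyl group, and C6 is the ring methylene between them. Reaction energies are differences between the separate, relaxed molecules of the two sides; the geometries come from B3LYP-D3(BJ)/def2-SVP and stay the same at both levels; electronic energies in the gas phase are used throughout. From M06-2X/def2-TZVP to ωB97M-V/def2-TZVP this step's reaction energy goes from -66.1 kcal/mol to -71.9 kcal/mol; that is a shift of -5.8 kcal/mol. Within the class, over 449 counted steps, shifts run from -5.3 kcal/mol to -3.6 kcal/mol in eight cases of ten, with a median of -4.5 kcal/mol; this step is among those counted and lies under that span. As to a further step of the class, take 4.5 kcal/mol off the value at M06-2X/def2-TZVP, and the result estimates that step's reaction energy at ωB97M-V/def2-TZVP; 0.9 kcal/mol is the margin, as far as that span reaches from the median; the margin is on the shift between the two levels alone, not on how accurate either level is. Worked on this step, -66.1 kcal/mol less 4.5 kcal/mol makes -70.6 kcal/mol; the value computed at ωB97M-V/def2-TZVP is -71.9 kcal/mol, a gap of 1.3 kcal/mol, outside the margin.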